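Which of all the numbers for this step is the barrier?

Let us read the drawing: `COC(=O)[CH:1]=[N+:2]=[N-:3].CCS[CH:9]=[CH2:7]>>CCS[C@H:9]1[N:3]=[N:2][C@H:1](C(=O)OC)[CH2:7]1`. C1 carries a hydrogen atom and the methyl ester group, and it is bonded to N2, which in turn is bonded to the end nitrogen N3. In the other molecule, C9 carries a hydrogen atom and the sulfur atom with its ethyl group, while C7 is the bare methylene end of the double bond.

The step drawn here, read from left to right, is a 1,3-dipolar cycloaddition of a diazo compound to an alkene.

Two bonds form, C1-C7 and N3-C9. C1-N2 drops to a single bond, and C7-C9 drops to a single bond. The product has a five-membered ring, with the ester group and the sulfur atom on its two carbons next to the nitrogen atoms.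

Three things stay open. How high is the saddle point above the two separated molecules? What becomes of that height when one kind of energy takes the place of another? And what becomes of it when other levels of theory are applied to the same geometries? All the answers belong to one and the same saddle point.

Here the level is ωB97M-V/def2-TZVP//B3LYP-D3(BJ)/def2-SVP in the gas phase, energies are told in electronic energy and a barrier is measured from the separated molecules, save where something else is named. For this saddle point the calculation finds a barrier that comes to 19.4 kcal/mol in electronic energy above the separated molecules at ωB97M-V/def2-TZVP//B3LYP-D3(BJ)/def2-SVP in the gas phase.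

Start from that bare electronic energy and walk through the kinds of energy one at a time. Next comes a barrier that comes to 20.8 kcal/mol in electronic energy with zero-point energy above the separated molecules at ωB97M-V/def2-TZVP//B3LYP-D3(BJ)/def2-SVP in the gas phase. Then comes a barrier that comes to 20.2 kcal/mol in enthalpy above the separated molecules at ωB97M-V/def2-TZVP//B3LYP-D3(BJ)/def2-SVP in the gas phase. The barrier, counted from the separated molecules, moves by 0.8 kcal/mol when enthalpy takes the place of electronic energy at B3LYP-D3(BJ)/def2-SVP in the gas phase: the two values count as about the same.

The free energy of activation is the free energy of the saddle point minus that of the separated molecules. In the harmonic treatment the step has a barrier that comes to 33.0 kcal/mol in free energy (harmonic, 1 atm) above the separated molecules at ωB97M-V/def2-TZVP//B3LYP-D3(BJ)/def2-SVP in the gas phase. The low modes are the next choice, and their treatment brings a barrier that comes to 34.3 kcal/mol in free energy (low modes after Grimme, 1 atm) above the separated molecules at ωB97M-V/def2-TZVP//B3LYP-D3(BJ)/def2-SVP in the gas phase. The standard state is the last choice. For the harmonic modes it brings a barrier that comes to 31.1 kcal/mol in free energy (harmonic, 1 M) above the separated molecules at ωB97M-V/def2-TZVP//B3LYP-D3(BJ)/def2-SVP in the gas phase. For the low modes after Grimme it brings a barrier that comes to 32.4 kcal/mol in free energy (low modes after Grimme, 1 M) above the separated molecules at ωB97M-V/def2-TZVP//B3LYP-D3(BJ)/def2-SVP in the gas phase.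

Now hold the geometries fixed and change the method. The barrier in electronic energy above the separated molecules in the gas phase, always with the saddle point and the minima on both sides as optimised at B3LYP-D3(BJ)/def2-SVP, comes to 15.3 kcal/mol at B3LYP-D3(BJ)/def2-SVP, 17.9 kcal/mol at B3LYP-D3(BJ)/def2-TZVP, 18.5 kcal/mol at M06-2X/6-311+G(d,p), 18.8 kcal/mol at ωB97X-D/def2-SVP and 19.4 kcal/mol at ωB97M-V/def2-TZVP. Staying with the same functional, from B3LYP-D3(BJ)/def2-SVP to B3LYP-D3(BJ)/def2-TZVP//B3LYP-D3(BJ)/def2-SVP the barrier, counted from the separated molecules, rises by 2.6 kcal/mol; both barriers are in electronic energy in the gas phase. Keeping the basis set of the geometry, from B3LYP-D3(BJ)/def2-SVP to ωB97X-D/def2-SVP//B3LYP-D3(BJ)/def2-SVP the barrier, counted from the separated molecules, rises by 3.5 kcal/mol; both barriers are in electronic energy in the gas phase. Turning to another functional and basis set, from B3LYP-D3(BJ)/def2-SVP to M06-2X/6-311+G(d,p)//B3LYP-D3(BJ)/def2-SVP the barrier, counted from the separated molecules, rises by 3.2 kcal/mol; both barriers are in electronic energy in the gas phase.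

Where does the step lead? The step has a -27.1 kcal/mol reaction energy in electronic energy between the minima at the two ends of the path at ωB97M-V/def2-TZVP//B3LYP-D3(BJ)/def2-SVP in the gas phase. The path has a -19.3 kcal/mol reaction energy in electronic energy between the minima at the two ends of the path at B3LYP-D3(BJ)/def2-SVP in the gas phase.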